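Question: for the addition of the diene `[CH2:8]=[CH:7][CH:9]=[CH2:3]` to the alkene `O=C/[CH:6]=[CH:2]/Cl`, how does the computed barrier depend on the level at which the energy is evaluated?

Answer: at the saddle point the reacting atoms C8, C7, C9, C3, C2 and C6 form a ring of six atoms, with the diene s-cis and the approach exo. With labels the reaction is `[CH2:8]=[CH:7][CH:9]=[CH2:3].O=C/[CH:6]=[CH:2]/Cl>>O=C[C@@H:6]1[CH2:8][CH:7]=[CH:9][CH2:3][C@H:2]1Cl`. Two bonds form. C8-C6 is a new bond that joins one methylene end of the diene to the carbon bearing the aldehyde group. C3-C2 is a new bond that joins the other methylene end to the carbon bearing chlorine. Within the diene, C8-C7 drops to a single bond, C9-C3 drops to a single bond, and C7-C9 rises to a double bond. In the alkene, C6-C2 drops to a single bond. The product `O=C[C@@H]1CC=CC[C@H]1Cl` is a cyclohexene that carries the aldehyde group and the chlorine on neighbouring ring carbons.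

The saddle point and the minima on both sides were optimised at B3LYP-D3(BJ)/def2-SVP; every other level enters as a single point on these structures. On the convention of the energies, what follows is electronic energy at B3LYP-D3(BJ)/def2-SVP in the gas phase wherever nothing else is named, with each barrier counted from the separated molecules.

What is open is this. What does the dispersion term contribute to the barrier at the level of the geometry? What does a change of level do to the barrier? How high is the barrier at each level?

On the dispersion term, the calculation finds that at B3LYP-D3(BJ)/def2-SVP, in electronic energy, the D3(BJ) dispersion term lowers the barrier, counted from the separated molecules, by 9.8 kcal/mol. On the change of level, going from B3LYP-D3(BJ)/def2-SVP to M06-2X/6-311+G(d,p)//B3LYP-D3(BJ)/def2-SVP, in electronic energy in the gas phase, raises the barrier, counted from the separated molecules, by 3.5 kcal/mol.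

As for the barriers themselves, with the saddle point and the minima on both sides kept as optimised at B3LYP-D3(BJ)/def2-SVP, the barrier in electronic energy above the separated molecules in the gas phase comes to 11.8 kcal/mol at B3LYP-D3(BJ)/def2-SVP, 21.6 kcal/mol at B3LYP/def2-SVP and 15.3 kcal/mol at M06-2X/6-311+G(d,p).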